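Look first at what sits on the reacting atoms in `[CH2:7]=[N+:5]=[N-:4].C[N:6]=[CH2:1]>>C[N:6]1[N:4]=[N:5][CH2:7][CH2:1]1`. C7 is a bare methylene end that carries hydrogens and no other group, and it is bonded to N5, the nitrogen with the formal positive charge. N4 stands at the far end of that chain and bears the formal negative charge. In the other molecule C1 is a second bare methylene end, and N6 carries a methyl group, the one substituent in the whole step.

The step drawn here, read from left to right, is a 1,3-dipolar cycloaddition of a diazo compound to an imine.

As drawn, C7-C1 forms and N4-N6 forms. C7-N5 drops to a single bond, and C1-N6 drops to a single bond. The product is a five-membered ring holding N6, N4, N5, C7 and C1. At the saddle point the reacting atoms form a ring of five atoms. That saddle point and the minima on both sides were optimised at B3LYP-D3(BJ)/def2-SVP, and every other level here is a single point on those geometries. What does going to each of those levels do to the barrier? How high is the barrier at each one? And what reaction energy does each give?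

Unless something else is named, barriers are counted from the separated molecules and given in electronic energy, in the gas phase, at B3LYP-D3(BJ)/def2-SVP. The first step away keeps the basis set and takes off the dispersion term. At B3LYP-D3(BJ)/def2-SVP, in electronic energy, the D3(BJ) dispersion term lowers the barrier, counted from the separated molecules, by 4.8 kcal/mol. Next comes the other basis set, with the dispersion term still off. With B3LYP-D3(BJ)/def2-SVP as the reference, B3LYP/6-31G(d)//B3LYP-D3(BJ)/def2-SVP gives a barrier, counted from the separated molecules, that is 2.6 kcal/mol higher, in electronic energy in the gas phase. The same basis set with the dispersion term back on is the third case. With B3LYP-D3(BJ)/def2-SVP as the reference, B3LYP-D3(BJ)/6-31G(d)//B3LYP-D3(BJ)/def2-SVP gives a barrier, counted from the separated molecules, that is 2.3 kcal/mol lower, in electronic energy in the gas phase. Now a different functional on that basis set. With B3LYP-D3(BJ)/def2-SVP as the reference, M06-2X/6-31G(d)//B3LYP-D3(BJ)/def2-SVP moves the barrier, counted from the separated molecules, by no more than 0.3 kcal/mol, in electronic energy in the gas phase: the two values count as about the same. The last case has another functional again, on another basis set. With B3LYP-D3(BJ)/def2-SVP as the reference, ωB97X-D/def2-TZVP//B3LYP-D3(BJ)/def2-SVP gives a barrier, counted from the separated molecules, that is 4.5 kcal/mol higher, in electronic energy in the gas phase.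

Now the barriers themselves, in the same order. The reference value is a 15.0 kcal/mol barrier at B3LYP-D3(BJ)/def2-SVP in the gas phase, in electronic energy, above the separated molecules. Taking off the dispersion term gives a 19.8 kcal/mol barrier at B3LYP/def2-SVP//B3LYP-D3(BJ)/def2-SVP in the gas phase, in electronic energy, above the separated molecules. The other basis set brings a 17.6 kcal/mol barrier at B3LYP/6-31G(d)//B3LYP-D3(BJ)/def2-SVP in the gas phase, in electronic energy, above the separated molecules. With the dispersion term back on, the calculation has a 12.7 kcal/mol barrier at B3LYP-D3(BJ)/6-31G(d)//B3LYP-D3(BJ)/def2-SVP in the gas phase, in electronic energy, above the separated molecules. Then stands a 15.3 kcal/mol barrier at M06-2X/6-31G(d)//B3LYP-D3(BJ)/def2-SVP in the gas phase, in electronic energy, above the separated molecules. The last of the six is a 19.5 kcal/mol barrier at ωB97X-D/def2-TZVP//B3LYP-D3(BJ)/def2-SVP in the gas phase, in electronic energy, above the separated molecules.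

The ring product has its own numbers, level by level. The reference level gives a reaction energy of -29.3 kcal/mol at B3LYP-D3(BJ)/def2-SVP in the gas phase, in electronic energy, between the separate, relaxed molecules of the two sides. Next is a reaction energy of -25.1 kcal/mol at B3LYP/def2-SVP//B3LYP-D3(BJ)/def2-SVP in the gas phase, in electronic energy, between the separate, relaxed molecules of the two sides. The other basis set brings a reaction energy of -27.3 kcal/mol at B3LYP/6-31G(d)//B3LYP-D3(BJ)/def2-SVP in the gas phase, in electronic energy, between the separate, relaxed molecules of the two sides. With the dispersion term back on, the calculation has a reaction energy of -31.5 kcal/mol at B3LYP-D3(BJ)/6-31G(d)//B3LYP-D3(BJ)/def2-SVP in the gas phase, in electronic energy, between the separate, relaxed molecules of the two sides. Then stands a reaction energy of -35.1 kcal/mol at M06-2X/6-31G(d)//B3LYP-D3(BJ)/def2-SVP in the gas phase, in electronic energy, between the separate, relaxed molecules of the two sides. The last of the six is a reaction energy of -30.6 kcal/mol at ωB97X-D/def2-TZVP//B3LYP-D3(BJ)/def2-SVP in the gas phase, in electronic energy, between the separate, relaxed molecules of the two sides.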